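`C[C:4](=[C:5]=O)/[CH:6]=[C:8](\N)O`

Which bonds have to be made and broken, and between which of the atoms C4, C5, C6 and C8, in `C[C:4](=[C:5]=O)/[CH:6]=[C:8](\N)O>>C[C:4]12[C:5](=O)[CH:6]1[C:8]2(N)O`?

The steps of one class all share one pattern of changing bonds between the same elements; in this step two carbon-carbon bonds form and two carbon-carbon double bonds become single bonds; the members are steps that start from one molecule, taken from a public data set and computed anew. Of a structure only the changing bonds, and which of them have an atom in common, decide on membership; 9 non-hydrogen atoms is the largest member's size.

What is the starting molecule? It is one open chain with a ketene unit at one end: C4 is doubly bonded to C5, and C5 is doubly bonded to oxygen. C4 carries a methyl group and is singly bonded to C6. C6 bears one hydrogen and is doubly bonded to C8, which carries an amino group and a hydroxy group.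

Which atoms are joined? C8-C4 forms, linking the carbon with the amino and hydroxy groups to the carbon with the methyl group. C6-C5 forms, linking the carbon with the hydrogen to the central carbon of the ketene unit. C8-C6 drops to a single bond, and C4-C5 drops to a single bond. None of the drawn bonds breaks.

What is new in the product? It has two three-membered carbon rings, one of C4, C5 and C6 and one of C4, C6 and C8, and they share the C4-C6 bond. C5 is now a ring ketone carbon. C4 bears the methyl group and three ring carbons, C6 its hydrogen and three ring carbons, and C8 the amino group, the hydroxy group and two ring carbons.

Both barriers are electronic energies in the gas phase, counted from the minimum at the reactant end of the path, on geometries from B3LYP-D3(BJ)/def2-SVP.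

This step's barrier reads 42.9 kcal/mol at B3LYP-D3(BJ)/def2-SVP and 43.8 kcal/mol at ωB97M-V/def2-TZVP, a move by +0.9 kcal/mol. Over 53 steps of the class, computed alike, that change has a median of +0.1 kcal/mol; its middle eight tenths run from -5.1 kcal/mol to +2.6 kcal/mol: this step lies inside that span. In the median the class hardly moves, by +0.1 kcal/mol: what matters is the allowance; the barrier at ωB97M-V/def2-TZVP of a next step computed alike is estimated by its barrier at B3LYP-D3(BJ)/def2-SVP with the class's median added, give or take 5.2 kcal/mol: of the steps counted, eight of ten or more bear that out. Left as it stands, this step's 42.9 kcal/mol at B3LYP-D3(BJ)/def2-SVP lies 0.9 kcal/mol from its barrier at ωB97M-V/def2-TZVP; with the median added the sum reads 43.0 kcal/mol and misses by 0.8 kcal/mol: within the allowance. This step is itself among the 53 steps counted.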